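The case begins from `C1C[CH2:9][O:12][CH:8]=N1`, the starting structure of the first reaction, and from `N[c:4]1[n:1][cH:10]o[c:11]1N`, that of the second reaction. The starting structure of the first reaction is a ring of six atoms: one oxygen, one nitrogen and four carbons. Its oxygen, O12, is bonded to C8 and to C9. C8 carries a hydrogen and a double bond to the ring nitrogen, and that nitrogen leads through two unlabelled methylene carbons round to C9, itself a methylene carbon. H9 is one of the hydrogens on C9. The ring bears no substituent.

The starting structure of the second reaction is a ring of five atoms: one oxygen, one nitrogen and three carbons. Here N1 stands between C4 and C10, the ring oxygen stands between C10 and C11, and C4 and C11 are neighbours. An amino group sits on C4 and another on C11, while C10 carries a hydrogen.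

The first reaction ends at `C(C[CH:9]=[O:12])N=[CH2:8]`, an open chain. C9-H9 breaks and C8-H9 forms in the same step, which carries H9 from C9 to C8. O12-C8 breaks as well, and the ring is open. C9-O12 rises to a double bond. At one end of the chain, C9 and O12 now make up an aldehyde group, and C9 keeps its other hydrogen. At the other end, C8 stands as a methylene end, still doubly bonded to the same nitrogen. The two unlabelled methylene carbons remain in the chain between that nitrogen and C9. What is there at the end and was absent at the start is a carbon-oxygen double bond and a terminal carbon-nitrogen double bond; what has gone is the ring.

The second reaction ends at `N[C:4]1=[N:1][CH:10]2O[C:11]21N`, a bicycle. C11-C10 forms across the ring, and the two new rings share that bond. The product has one ring of three atoms and one ring of four atoms. C10, C11 and the oxygen make up the three-membered ring; C10, C11, C4 and N1 make up the four-membered one. C11-C4 drops to a single bond, C10-N1 drops to a single bond, and C4-N1 rises to a double bond. The oxygen keeps both of its bonds, to C10 and to C11. C10 and C11 each end with four single bonds. Every hydrogen stays on the atom that carried it at the start.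

Read side by side, the drawings show some common ground. Each starting ring holds one oxygen and one nitrogen with a single carbon between them, C8 in the first reaction and C10 in the second reaction, and that carbon carries a hydrogen and is a site of change in both. The drawings also part in plain ways. In the first reaction the bonds to hydrogen sit on carbon alone: on C8, on C9 and on the unlabelled methylene carbons. In the second reaction they sit on C10 and on the nitrogens of the amino groups. The first reaction has six atoms other than hydrogen, all in the ring; the second reaction has seven, five in the ring and two in the amino groups. The first reaction loses its ring and gains a carbon-oxygen double bond, while the second reaction gains a ring and its oxygen stays singly bonded.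

A six-membered ring that opens to a chain and a five-membered ring that ends in a bicycle stand side by side in this case, and in the first reaction a hydrogen is among the atoms whose bonds form or break, in the second reaction none is; both start from one molecule and end as one; the two are paired because their electronic barriers lie within 5.0 kcal/mol, their heavy atoms within three, they share no molecule and are not of one class. Between the two sides of each drawing, the unlabelled methylene carbons of the first reaction and the amino groups of the second reaction stay bonded to the same neighbours.

The level is ωB97M-V/def2-TZVP on geometries from B3LYP-D3(BJ)/def2-SVP in the gas phase throughout; each barrier is counted from the minimum at the reactant end of the path. A frequency calculation at B3LYP-D3(BJ)/def2-SVP gives the zero-point and thermal terms; the temperature is 298.15 K.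

From electronic energy to free energy, the first reaction's barrier in kcal/mol reads 86.4 (electronic energy), 81.4 (zero-point energy added), 81.5 (enthalpy), 81.5 (free energy, harmonic, 1 atm), 81.5 (free energy, low modes after Grimme, 1 M).

From electronic energy to free energy, the second reaction's barrier in kcal/mol reads 85.5 (electronic energy), 82.1 (zero-point energy added), 82.5 (enthalpy), 81.7 (free energy, harmonic, 1 atm), 81.8 (free energy, low modes after Grimme, 1 M).

A move of the standard state from 1 atm to 1 M changes neither free-energy barrier: one species goes in and one saddle point comes out in each reaction. Apart from the standard state, the last step moves the first reaction's barrier by about 0.0 and the second's by about 0.0 kcal/mol: the low modes' treatment after Grimme.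

In electronic energy and in free energy (low modes after Grimme, 1 M) alike the two barriers lie within 1.0 kcal/mol of each other. Step by step, the first reaction's barrier less the second's changes by -1.6 with zero-point energy, by -0.3 on the way to enthalpy, by +0.8 on the way to free energy and by -0.1 kcal/mol in the last step: together -1.2 kcal/mol, from +0.9 kcal/mol in electronic energy to -0.3 kcal/mol in free energy (low modes after Grimme, 1 M); a plus raises the first reaction's barrier against the second's. Of the four steps zero-point energy moves the gap most; among pairs of this kind (a hydrogen at the changing bonds in one reaction alone; both from one molecule to one) chosen as this one is, computed alike, in which one step leads at all, it is that step in 74 of every 100; what zero-point energy gives, the step to free energy takes back in part. Zero-point energy shifts the first reaction's barrier by -5.0 and the second reaction's by -3.4 kcal/mol; the lower of the two steps is the first reaction's.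

C9-H9 sits in the drawn starting ring, on the methylene carbon bonded to O12. Counted off the drawings, the first reaction has seven bonds to hydrogen at its start and the second five. The first reaction has seven modes above 2,500 cm-1 in the reactant and six at the saddle point; the second has five and five; in both the first count equals the number of bonds to hydrogen atoms; the first reaction has one such mode fewer at its saddle point and one bond to hydrogen that breaks, C9-H9; the second reaction has none fewer and none that breaks. Of the two zero-point steps the modes above 2,500 cm-1 give -4.3 in the first reaction and -0.2 kcal/mol in the second, the lower in the first reaction; all other modes together give -0.7 in the first and -3.2 kcal/mol in the second. As in 79 of 100 pairs of this kind, the reaction with a hydrogen among the atoms whose bonds form or break has the lower zero-point step; this share is counted over all pairs of the kind, and asks only which zero-point step is the lower. Stretches of bonds to hydrogen make up the modes above 2,500 cm-1; the first reaction's saddle point has one such stretch fewer than the reactant, that of the bond to hydrogen that breaks, and that stretch's zero-point energy comes off the barrier; all other modes together close again 2.5 kcal/mol of the gap of 4.1 kcal/mol that the modes above 2,500 cm-1 put between the two zero-point steps.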